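In `c1cc([C@@H:2]([CH2:1][CH:6]=[CH2:9])[CH:7]=[CH2:3])co1>>c1cc(/[CH:2]=[CH:7]/[CH2:3][CH2:9][CH:6]=[CH2:1])co1`, one bond has to be made, C9-C3, and one has to be broken, C1-C2. Both ends of the bond to be made are terminal methylene carbons of the reactant: C3 closes the vinyl group on C2, and C9 closes the allyl group on the same carbon. C2 is the stereocentre of the reactant, and it carries a hydrogen, the furan ring, C7 and C1. Reading along the carbons from C3 gives the sequence C3, C7, C2, C1, C6, C9, a chain of six carbons with a double bond at each end and the C1-C2 bond at its middle. That frame is the one of a Cope rearrangement. C9-C3 forms between the two ends of the chain and C1-C2 breaks at its middle, so the six carbons again make one open chain, now in the sequence C2, C7, C3, C9, C6, C1. The double bonds have to shift as well: C7-C3 drops to a single bond, C9-C6 drops to a single bond, C2-C7 rises to a double bond and C6-C1 rises to a double bond. In the product, C2 has lost its stereocentre and is an alkene carbon bearing the furan ring, the C2-C7 double bond is drawn trans, C3 and C9 are two adjacent methylene groups, and C1 is a terminal methylene carbon. None of the furan ring's atoms carries a label, and its drawn bonds are the same on both sides of the arrow. At the transition state the reacting atoms form a ring of six atoms, in a chair. How high does that saddle point stand?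

No structure was relaxed in a solvent: each number there rests on single points at the gas-phase geometries and is set against the gas phase; energies are electronic, at B3LYP-D3(BJ)/def2-SVP, the barrier counted from the minimum at the reactant end of the path; 0.5 kcal/mol or less counts as about the same. For this rearrangement, the calculation gives a barrier of 27.7 kcal/mol in the gas phase. With the conductor-like model, acetonitrile raises the barrier by 0.5 kcal/mol; toluene raises it by 0.3 kcal/mol: both count as about the same as in the gas phase. With SMD, acetonitrile raises the barrier by 0.1 kcal/mol; toluene lowers it by 0.3 kcal/mol: both count as about the same as in the gas phase. The two continuum models part most for toluene: SMD gives a barrier 0.6 kcal/mol lower than the conductor-like model. By charge is meant the IAO charge. The labelled atoms are the six chain carbons C1, C2, C3, C6, C7 and C9, at which C9-C3 forms, C1-C2 breaks, C6-C1 and C2-C7 rise to double bonds, and C9-C6 and C7-C3 drop to single bonds. Signs aside, the labelled atoms bear about as much charge at the transition state as at the reactant end of the path. Of every 100 steps computed alike whose labelled atoms bear about as much charge, signs aside, at the transition state, acetonitrile in the conductor-like model lowers the barrier in 54, leaves it about the same in 33 and raises it in 13: this step is one of the 33 with about the same barrier; in SMD acetonitrile leaves this step's barrier about the same. On the same geometries the more reliable ωB97M-V/def2-TZVP gives this step a gas-phase barrier of 35.2 kcal/mol.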